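The reaction as drawn is `C/[N:8]=[C:3](\c1ccc(C#N)cc1)[O:5][c:4]1ccccc1>>C[N:8]([C:3](c1ccc(C#N)cc1)=[O:5])[c:4]1ccccc1`. In the reactant, the nitrogen N8 carries a methyl group and is double-bonded to C3. C3 bears two further substituents: the oxygen O5 and a benzene ring with a cyano group para to its point of attachment. O5 links C3 to C4, a carbon of an unsubstituted phenyl ring. The two ring carbons next to C4 each carry a hydrogen. N8, C3 and O5 form a three-atom chain, with C4 at its oxygen end and the methyl group at its nitrogen end. The phenyl ring shifts from oxygen to nitrogen within this one molecule: the C4-O5 bond breaks and the C4-N8 bond forms. In the same step, O5-C3 rises to a double bond and C3-N8 drops to a single bond. The product is an amide, new in its C4-N8 bond and its carbonyl group at C3: N8 now bears the phenyl ring, and O5 is the carbonyl oxygen on C3.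

This reaction's class has a card (a summary in numbers, counted over reactions of one class), which rests on 36 reactions of our own computing; each is, as drawn, a Chapman rearrangement; they all start from an aryl or pyridin-2-yl N-methylimidate, a phenyl acetimidate with an aryl or furyl group on nitrogen, or phenyl N-(3-methoxyphenyl)formimidate, with a second aromatic ring on the imidoyl carbon, on the ring that shifts or on nitrogen. The level is ωB97M-V/def2-TZVP//B3LYP-D3(BJ)/def2-SVP in the gas phase, the energies are electronic, and a barrier counts from the minimum at the reactant end of the path. Half of the card's barriers lie under 41.0 kcal/mol, half over it; the middle eight tenths reach from 39.4 kcal/mol to 44.5 kcal/mol. On its own members, one left out at a time, the card's estimate errs by 1.8 kcal/mol on the mean and stays within two kcal/mol for 53% of them. Made without this reaction, the estimate is 40.8 kcal/mol. Calculated, this reaction's barrier is 41.5 kcal/mol. This barrier lies inside the span in which eight of ten of the card's barriers lie. The estimate is 0.7 kcal/mol too low; this miss is smaller than the card's mean error, 1.8 kcal/mol. At the saddle point, C4-N8: between 1.81 Å and 1.89 Å in eight of ten of the card's reactions, 1.83 Å by the card's estimate, 1.84 Å in the calculation; C4-O5: between 1.69 Å and 1.79 Å in eight of ten of the card's reactions, 1.70 Å by the card's estimate, 1.71 Å in the calculation.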